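`O=c1o[c:5](C(F)(F)F)[cH:1][cH:8][cH:6]1.[CH:7]#[CH:9]>>O=C1O[C@@:5]2(C(F)(F)F)[CH:1]=[CH:8][C@@H:6]1[CH:7]=[CH:9]2`

`O=c1o[c:5](C(F)(F)F)[cH:1][cH:8][cH:6]1.CO[C:9]#[CH:7]>>CO[C:9]1=[CH:7][C@@H:6]2C(=O)O[C@@:5]1(C(F)(F)F)[CH:1]=[CH:8]2`

The two reactions shown share their class: either one, taken from left to right as drawn, is a Diels-Alder reaction of a 2-pyrone with an alkyne.

One group is swapped, nothing else: the hydrogen member has a hydrogen on C9, the methoxy member a methoxy group on that carbon. Left-hand side of each: two separate molecules. One is the same pyrone in both, a six-membered ring of five carbons and one oxygen, carrying a carbonyl group. The other is the alkyne, with C7 and C9 as its two carbons. Worth noting for later: the trifluoromethyl group stands on C5, the ring carbon next to the ring oxygen, and C6 is the ring carbon next to the carbonyl carbon.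

Right-hand side of each: one bicyclic molecule, with the two alkyne carbons bridging C5 and C6. It has two bonds that the left-hand side lacks, C6-C7 and C5-C9, both new single bonds. No bond is gone outright. C1-C5 and C6-C8 each drop to a single bond, C8-C1 rises to a double bond, and C7-C9 drops to a double bond.

So the changed group stands directly on an atom whose bonds change. On the left-hand side, it is on C9, triply bonded to C7. On the right-hand side, it is on C9 again, now doubly bonded to C7 and singly bonded to C5.

Both reaction energies are defined alike: the difference between the separate, relaxed molecules of the two sides, with the left-hand side subtracted; at neither level is a structure relaxed again: reactants and products stand as optimised at B3LYP-D3(BJ)/def2-SVP; only the level changes; the reaction energies stay electronic and in the gas phase; reaction energies are ranked with their signs, the more negative being the lower, and not ranked at 1.0 kcal/mol or less apart.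

At B3LYP-D3(BJ)/def2-SVP the reaction energy of the hydrogen member is -40.0 kcal/mol and that of the methoxy member -46.9 kcal/mol: a difference of 6.9 kcal/mol, and the methoxy member lies lower.

The hydrogen member has a reaction energy of -33.3 kcal/mol at B3LYP-D3(BJ)/def2-TZVP, the methoxy member one of -39.3 kcal/mol; the difference comes to 6.0 kcal/mol, and the lower value belongs to the methoxy member.

The methoxy member's reaction energy less the hydrogen member's equals the energy of an exchange on paper, in which the methoxy member's reaction runs forwards and the hydrogen member's backwards.

On going from B3LYP-D3(BJ)/def2-SVP to B3LYP-D3(BJ)/def2-TZVP the reaction energy of the hydrogen member shifts by +6.7 kcal/mol, the one of the methoxy member by +7.6 kcal/mol; the difference was -6.9 kcal/mol and becomes -6.0 kcal/mol: a change of 0.9 kcal/mol.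

Within the class (550 counted pairs from 320 reactions), 0.6 kcal/mol is the median size of a difference's change, 7.0 kcal/mol that of a reaction energy's shift; in eight pairs out of ten the change is 1.0 kcal/mol or less; a lower member can be named at B3LYP-D3(BJ)/def2-SVP in 430 pairs: at B3LYP-D3(BJ)/def2-TZVP the same member is lower in 391, the other in none, and the call is too close in 39; the pairs counted for the class include this pair.

In the case of one more pair from this class, take the difference as it stands at B3LYP-D3(BJ)/def2-SVP and use that value at B3LYP-D3(BJ)/def2-TZVP: eight pairs out of ten stay within 1.0 kcal/mol; of the 430 ranked pairs the ranking survives in 391; one reaction energy alone shifts by 7.0 kcal/mol in the median, at least double the 0.6 kcal/mol of a difference; whether either level is right in itself, these counts do not say.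

For this pair the rule is off by 0.9 kcal/mol, a miss within the 1.0 kcal/mol that covers eight pairs in ten; the methoxy member stays the lower member, at B3LYP-D3(BJ)/def2-SVP and at B3LYP-D3(BJ)/def2-TZVP.

How often such an estimate holds was counted on some computed cases of the class; for further cases it may hold less often.

The reaction energies are better taken from ωB97M-V/def2-TZVP, which on the same geometries gives -42.3 kcal/mol for the hydrogen member and -49.8 kcal/mol for the methoxy member.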